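How high is the barrier of this step: `c1(c(C(=O)N=C(N)N)n[c:2]([Cl:5])c(NC2CCCCC2)n1)N.c1c[c:1](ccc1F)[O-:9]>>[O:9]([c:2]1nc(C(N=C(N)N)=O)c(N)nc1NC1CCCCC1)[c:1]1ccc(F)cc1.[Cl-:5]`?

Two bonds change as drawn: C2-O9 forms and C2-Cl5 breaks. In the substrate, C2 is a ring carbon that bears Cl5, and it stands between a ring nitrogen and the ring carbon with the cyclohexylamino group. O9 carries the negative charge of the 4-fluorophenoxide and is bonded to C1. In the product O9 is bonded to both C1 and C2, and Cl5 is a chloride ion. What happens here is an attack of an anion on a halogen-bearing aromatic carbon.

This one saddle point can be quoted as several numbers, all of them correct. Which kind of energy do we mean? From which zero do we count?

Let us fix the terms for the moment: energies are gas-phase electronic energy, measured from the separate molecules, unless said otherwise. A neural network potential named OrbMol v2 produced the geometries and energies. In the calculation this step has a barrier of 3.6 kcal/mol above the isolated molecules, in electronic energy. The path started from one starting conformer.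

Now let us turn to free energy. The treatment of low modes after Grimme gives each vibration an entropy between that of a harmonic oscillator and that of a free rotor, the closer to the rotor the softer the vibration, while zero-point energy and enthalpy stay harmonic. Free energy (Grimme's treatment of low modes, at 298 K and 1 atm) in place of electronic energy lifts the barrier from the isolated molecules by 15.0 kcal/mol. The step then has a barrier of 18.6 kcal/mol above the separated molecules, in free energy.

Where does the count begin, though: with the two partners apart, or with the pair that they form? The second choice gives a barrier of 38.0 kcal/mol above the complex of both partners, in electronic energy. Counting from the two partners' complex instead of the isolated molecules adds 34.4 kcal/mol to the electronic barrier. That same zero also carries a barrier of 37.5 kcal/mol above the complex of the two partners, in free energy.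

And where does the step go? This step has a reaction energy of -12.4 kcal/mol between the minima at either end, where the products lie together as one complex (a count from the complex of the reactants, not from the separate molecules), in electronic energy. The potential was fitted to ωB97M-V with def2-TZVPD. The energy of the saddle point was lowered by three tenths of a kcal/mol, to agree with DFT on similar steps. Not drawn is a hydrogen bond at the start, from a hydrogen on nitrogen of the substrate to O9.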